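`C[C@H:8]1[CH:1]=[C:6](C=O)[CH2:3][C:2]1=[O:4]>>C/[CH:8]=[CH:1]/[C:6](C=O)=[CH2:3].[C-:2]#[O+:4]`

`C[C@H:8]1[CH:1]=[C:6](c2cccc([N+](=O)[O-])c2)[CH2:3][C:2]1=[O:4]>>C/[CH:8]=[CH:1]/[C:6](c1cccc([N+](=O)[O-])c1)=[CH2:3].[C-:2]#[O+:4]`

One class holds both reactions shown: taken from left to right as drawn, either one is a cheletropic loss of carbon monoxide from a cyclic ketone to a diene.

The formyl member and the 3-nitrophenyl member share one reacting framework: a five-membered ring of C8, C1, C6, C3 and C2, with a methyl group on C8 and the ketone oxygen O4 on C2. On the left-hand side of each reaction stands a single molecule, this cyclic ketone, with its ring double bond between C1 and C6. On the right-hand side of each stand two molecules: an open-chain diene and carbon monoxide, which consists of C2 and O4. The bonds C8-C2 and C3-C2 are gone, so the ring is open. C8-C1 rises to a double bond, C6-C3 rises to a double bond, and C1-C6 drops to a single bond. C2-O4, drawn double on the left-hand side, is a triple bond on the right-hand side. The diene chain runs C8, C1, C6, C3, with the methyl group at one end and a methylene carbon, C3, at the other.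

The one group that is changed is bonded to C6 on both sides: a formyl group in the formyl member, a 3-nitrophenyl group in the 3-nitrophenyl member. C6 is itself an atom whose bonds change, in C1-C6 and C6-C3. It stands next to C3, one of the two carbons whose bond to C2 is gone. In the 3-nitrophenyl member the nitro group lies further off, at the position of the benzene ring meta to the bond to C6.

Right-hand side less left-hand side, taken between the separate, relaxed molecules of the two sides: that is either member's reaction energy; which member has the lower, that is the more negative, reaction energy is said only for differences above 1.0 kcal/mol; what is compared throughout is the electronic reaction energy in the gas phase; the same structures, those optimised at B3LYP-D3(BJ)/def2-SVP, are used at both levels.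

At B3LYP-D3(BJ)/def2-SVP, 28.5 kcal/mol is computed as the reaction energy of the formyl member, 30.0 kcal/mol as that of the 3-nitrophenyl member, so that the formyl member lies 1.5 kcal/mol lower.

At B3LYP-D3(BJ)/def2-TZVP the reaction energy of the formyl member is 22.8 kcal/mol and that of the 3-nitrophenyl member 23.0 kcal/mol; neither is named as the lower, since 0.2 kcal/mol is too close to call.

Subtracting the formyl member's reaction energy from the 3-nitrophenyl member's gives the energy of a formal exchange: the 3-nitrophenyl member's reaction forwards, the formyl member's backwards.

The formyl member's reaction energy shifts by -5.7 kcal/mol between B3LYP-D3(BJ)/def2-SVP and B3LYP-D3(BJ)/def2-TZVP; the 3-nitrophenyl member's shifts by -7.0 kcal/mol; with its sign, the difference is +1.5 kcal/mol before and +0.2 kcal/mol after the change, 1.3 kcal/mol apart.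

From 264 reactions of this class 320 pairs were formed and counted: by size, reaction energies shift by 6.2 kcal/mol in the median and differences change by 0.3 kcal/mol; eight in ten differences change by no more than 0.7 kcal/mol; of 192 pairs with a lower member at B3LYP-D3(BJ)/def2-SVP, that member is still the lower at B3LYP-D3(BJ)/def2-TZVP in 162, the other one in 1, and the call is too close in 29; this pair is part of that count.

On a further pair from this class, the difference at B3LYP-D3(BJ)/def2-TZVP can be put equal to the one at B3LYP-D3(BJ)/def2-SVP, a rule that is off by 0.7 kcal/mol or less eight times out of ten; the ranking is kept in 162 of 192 ranked pairs; one reaction energy alone shifts by 6.2 kcal/mol in the median, at least double the 0.3 kcal/mol of a difference; what is measured is the change of level, not the error of either level.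

In this pair the difference changes by 1.3 kcal/mol, outside the rule's 0.7 kcal/mol; the formyl member lies lower at B3LYP-D3(BJ)/def2-SVP, while at B3LYP-D3(BJ)/def2-TZVP no lower member can be named.

How often such an estimate holds was counted on some computed cases of the class; for further cases it may hold less often.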